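The forecaster began from the drawn reaction, `O=c1o[cH:8][cH:9][cH:4][cH:3]1.COC[C:5](C)=[CH2:2]>>COC[C@@:5]1(C)[C@H:3]2C(=O)O[C@H:8]([CH:9]=[CH:4]2)[CH2:2]1`. The forecaster thought of the ring on the left as a four-carbon diene with its two ends at C3 and C8.

As drawn, from left to right, this step is a Diels-Alder reaction of a 2-pyrone with an alkene.

Partner A is `O=c1[cH:3][cH:4][cH:9][cH:8]o1`, which bears C3, C4, C8 and C9, and partner B is `[CH2:2]=[C:5](C)COC`, which bears C2 and C5.

What can be read off the drawing comes next. The ring of the first structure has six atoms. C3 stands next to the lactone carbonyl, C8 is bonded to the ring oxygen, and C4 and C9 lie between them. In the second structure C5 carries a methyl and a methoxymethyl group, and C2 is the methylene end of the double bond. Two bonds form, C3-C5 and C8-C2. C4-C9 gains double-bond character, while C3-C4 and C9-C8 drop to single bonds. C5-C2 drops to a single bond as well.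

What should the two new bonds look like at the transition state? The forecaster reasoned that the two groups on C5 would push electron density toward C2. It reasoned that C8 would be the most accepting carbon of the ring, through conjugation from the ring oxygen to the carbonyl. The forecaster concluded that C8 and C2 would be the matched pair and that their bond would be well developed. It expected C3-C5 to be delayed, since C5 would be turning into a quaternary carbon and the electronic match would be poorer. The forecaster expected a clear difference in length, with C3-C5 the longer of the two.

What should the climb be like? The forecaster reasoned that delocalization over the lactone would stabilize the ring. It assumed that the alkene would bring no activating withdrawing group, and it thought the ether substituent would help only a little. It expected these points to push the barrier up, along with the cost of the new quaternary centre.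

Where on the path should the transition state lie? The forecaster judged that the overall degree of bond formation would place it in the middle of the path.

Now the calculation, starting with the C3-C5 contact. The optimised saddle point has a C3-C5 distance of 2.37 Å at the transition state. The forecast of 2.55 Å for C3-C5 turned out 0.18 Å too long. The other end of this bond's journey is a C3-C5 distance of 1.58 Å at the product end of the path.

The next question concerns the bond from C8 to C2, and the same saddle point has a C8-C2 distance of 2.08 Å at the transition state. The forecast of 2.15 Å for C8-C2 turned out 0.07 Å too long, which counts as a hit. In the finished ring stands a C8-C2 distance of 1.54 Å at the product end of the path.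

How far have the bonds come on the way to the product? By bond order is meant the Wiberg bond order in the IAO basis, by charge the IAO charge, at B3LYP-D3(BJ)/def2-SVP. The saddle point carries a C3-C5 bond order of 0.30 at the transition state and a C8-C2 bond order of 0.46. Of the bonds in the ring, the calculation has a C4-C9 bond order of 1.49, a C3-C4 bond order of 1.38 and a C9-C8 bond order of 1.31. The alkene link shows a C5-C2 bond order of 1.43. C3-C5 stands at 33% of its change in bond order, and C8-C2 stands at 46% of its change in bond order. On average the two forming bonds stand at 40% of their change in bond order, and the two bonds come with a synchronicity of 0.83 at the transition state. The path has a single stage. The blind forecast that the transition state would be central does not hold: this is an early transition state.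

Which way does charge pass between the two molecules? Partner A has taken up 0.08 e of charge at the transition state, and partner B has given up 0.08 e of charge at the transition state.

What does the step cost in energy? Here the level is ωB97M-V/def2-TZVP//B3LYP-D3(BJ)/def2-SVP in the gas phase, energies are told in electronic energy with zero-point energy and a barrier is measured from the complex of the two partners, save where something else is named. As for the frontier orbitals, the gap from the HOMO of partner B to the LUMO of partner A at B3LYP-D3(BJ)/def2-SVP, 5.1 eV, is smaller than the gap from the HOMO of partner A to the LUMO of partner B at B3LYP-D3(BJ)/def2-SVP, 6.9 eV. Bending the two molecules is the next item, and the electronic distortion energy of partner A at B3LYP-D3(BJ)/def2-SVP in the gas phase, 23.0 kcal/mol, is larger than that of partner B, 14.2 kcal/mol. Opposite this cost stands an electronic interaction energy of -20.1 kcal/mol between the two distorted partners at the transition state at B3LYP-D3(BJ)/def2-SVP in the gas phase.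

The whole step comes with a reaction energy that comes to -18.9 kcal/mol in electronic energy with zero-point energy between the minima at the two ends of the path at ωB97M-V/def2-TZVP//B3LYP-D3(BJ)/def2-SVP in the gas phase.

How high is the climb? A first figure is a barrier of 17.2 kcal/mol in electronic energy above the separated molecules at B3LYP-D3(BJ)/def2-SVP in the gas phase. The main figure in the calculation is a barrier of 27.1 kcal/mol in electronic energy with zero-point energy above the complex of the two partners at ωB97M-V/def2-TZVP//B3LYP-D3(BJ)/def2-SVP in the gas phase. The blind forecast of 29.0 kcal/mol for the barrier in electronic energy with zero-point energy above the complex of the two partners at ωB97M-V/def2-TZVP//B3LYP-D3(BJ)/def2-SVP in the gas phase turned out 1.9 kcal/mol too high, which counts as a hit.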